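`CC[c:4]1nc[cH:6][n:5][n:9]1.Clc1cccc([C:1]#[CH:7])c1`

Question: how far apart do the barriers of the step below stand at two levels of theory, does the step go with its class, and what allowance does that give for a next step of the class?

An ethyl group sits on C4 of the triazine `CC[c:4]1nc[cH:6][n:5][n:9]1`, and a hydrogen sits on C6. The ring neighbours of C4 are N9 and an unlabelled nitrogen; those of C6 are N5 and an unlabelled carbon that bears hydrogen. In the alkyne `Clc1cccc([C:1]#[CH:7])c1`, C1 bears a meta-chlorophenyl group and C7 bears a hydrogen. The reaction as drawn is `CC[c:4]1nc[cH:6][n:5][n:9]1.Clc1cccc([C:1]#[CH:7])c1>>CC[c:4]1nc[cH:6][cH:7][c:1]1-c1cccc(Cl)c1.[N:5]#[N:9]`. As drawn, from left to right, this step is a Diels-Alder reaction of a triazine or pyridazine with an alkyne in which dinitrogen leaves in the same kinetic step. From the saddle point the path followed at this level leads down to the aromatic ring and dinitrogen and passes the bicyclic adduct's geometry without stopping at a minimum.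

The triazine is a six-membered ring with three nitrogen atoms, and N5 and N9 are bonded to each other in it. The alkyne is a terminal one, with its triple bond between C1 and C7. Two bonds form: C4-C1 joins the carbon with the ethyl group to the alkyne carbon with the aryl group, and C6-C7 joins the two carbons that bear hydrogen. Two bonds break: C4-N9 and N5-C6, which cut the pair N5 and N9 out of the ring as dinitrogen, `N#N`. The new ring of `CC[c:4]1nc[cH:6][cH:7][c:1]1-c1cccc(Cl)c1` is a pyridine with one nitrogen: C4 bears the ethyl group beside that nitrogen, C1 the meta-chlorophenyl group, and C6 and C7 a hydrogen each.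

Gas phase, electronic energies, barriers from the separated molecules; the geometries come from B3LYP-D3(BJ)/def2-SVP. At B3LYP-D3(BJ)/def2-SVP this step's barrier is 18.4 kcal/mol, at ωB97M-V/def2-TZVP 23.6 kcal/mol: a move by +5.2 kcal/mol. In its class the 296 steps computed alike have a median move of +4.1 kcal/mol; the middle eight tenths reach from +3.0 kcal/mol to +6.4 kcal/mol: this step lies inside that span. For a next step of this class computed alike, add the class's median to its barrier at B3LYP-D3(BJ)/def2-SVP and allow 2.3 kcal/mol either way for the barrier at ωB97M-V/def2-TZVP: in the class itself that held for eight of ten or more of the steps. Taken as it is, this step's barrier at B3LYP-D3(BJ)/def2-SVP misses the one at ωB97M-V/def2-TZVP by 5.2 kcal/mol; the sum with the median, 22.5 kcal/mol, is 1.1 kcal/mol off, within the allowance. This step is one of the 296 steps counted.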